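Student: How far does the barrier of `N#CC[N:6]=[N+:3]=[N-:7].CC(=O)OCC[C:5]#[CH:9]>>CC(=O)OCC[c:5]1[n:7][n:3][n:6](CC#N)[cH:9]1` differ from level to level?

Tutor: Let us start with the bonds. Two bonds have to be made, N6-C9 and N7-C5, and no bond breaks as drawn. N6 and N7 are the two ends of the azide chain, and N6 carries the methylene that bears the cyano group. C5 and C9 are the two alkyne carbons: C5 carries the chain with the ester group, and C9 carries the hydrogen. Once both new bonds stand, a five-membered ring is closed. Three bonds that exist already become ring bonds: C9-C5, drawn triple in the alkyne, and N3-N6 and N3-N7 in the azide chain.

As drawn, from left to right, this step is a 1,3-dipolar cycloaddition of an azide to an alkyne.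

The saddle point and the minima on both sides were optimised at B3LYP-D3(BJ)/def2-SVP in the gas phase, and each other level is a single point on those geometries. That leaves three questions. How high is the barrier at the geometry's own level? What do the four other levels give? And how far does each stand from the geometry's own level?

To fix the terms, unless something else is named, an energy here is an electronic energy at B3LYP-D3(BJ)/def2-SVP in the gas phase and a barrier is counted from the separated molecules. For the geometry's own level, the calculation gives a 10.3 kcal/mol barrier in electronic energy above the separated molecules at B3LYP-D3(BJ)/def2-SVP in the gas phase. Now the single points, one at a time. The opening one comes out as a 19.5 kcal/mol barrier in electronic energy above the separated molecules at B3LYP/6-31G(d)//B3LYP-D3(BJ)/def2-SVP in the gas phase. The next in line yields a 10.7 kcal/mol barrier in electronic energy above the separated molecules at PBE0-D3(BJ)/def2-SVP//B3LYP-D3(BJ)/def2-SVP in the gas phase. The third brings a 15.4 kcal/mol barrier in electronic energy above the separated molecules at PBE0-D3(BJ)/def2-TZVP//B3LYP-D3(BJ)/def2-SVP in the gas phase. The fourth returns a 20.5 kcal/mol barrier in electronic energy above the separated molecules at ωB97X-D/def2-TZVP//B3LYP-D3(BJ)/def2-SVP in the gas phase.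

Now look at the other end of the path, the ring product, in the same order of levels. The geometry's own level has a reaction energy of -76.1 kcal/mol in electronic energy between the separate, relaxed molecules of the two sides at B3LYP-D3(BJ)/def2-SVP in the gas phase. The opening single point has a reaction energy of -69.4 kcal/mol in electronic energy between the separate, relaxed molecules of the two sides at B3LYP/6-31G(d)//B3LYP-D3(BJ)/def2-SVP in the gas phase. The next one comes to a reaction energy of -85.2 kcal/mol in electronic energy between the separate, relaxed molecules of the two sides at PBE0-D3(BJ)/def2-SVP//B3LYP-D3(BJ)/def2-SVP in the gas phase. The third stands at a reaction energy of -77.8 kcal/mol in electronic energy between the separate, relaxed molecules of the two sides at PBE0-D3(BJ)/def2-TZVP//B3LYP-D3(BJ)/def2-SVP in the gas phase. The fourth has a reaction energy of -73.7 kcal/mol in electronic energy between the separate, relaxed molecules of the two sides at ωB97X-D/def2-TZVP//B3LYP-D3(BJ)/def2-SVP in the gas phase.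

That leaves your question itself, so return to the barrier and take the levels in the same order. To start, with B3LYP-D3(BJ)/def2-SVP as the reference, B3LYP/6-31G(d)//B3LYP-D3(BJ)/def2-SVP gives a barrier, counted from the separated molecules, that is 9.2 kcal/mol higher, in electronic energy in the gas phase. Next, with B3LYP-D3(BJ)/def2-SVP as the reference, PBE0-D3(BJ)/def2-SVP//B3LYP-D3(BJ)/def2-SVP moves the barrier, counted from the separated molecules, by no more than 0.4 kcal/mol, in electronic energy in the gas phase: the two values count as about the same. Then, with B3LYP-D3(BJ)/def2-SVP as the reference, PBE0-D3(BJ)/def2-TZVP//B3LYP-D3(BJ)/def2-SVP gives a barrier, counted from the separated molecules, that is 5.1 kcal/mol higher, in electronic energy in the gas phase. Lastly, with B3LYP-D3(BJ)/def2-SVP as the reference, ωB97X-D/def2-TZVP//B3LYP-D3(BJ)/def2-SVP gives a barrier, counted from the separated molecules, that is 10.2 kcal/mol higher, in electronic energy in the gas phase.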